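Student: the same two molecules, the same two new bonds, and yet two transition states called endo and exo; how high is each barrier, and what sets them apart?

Tutor: Start with what stands on the reacting atoms. The first molecule is `Cl[C:7]([CH:4]=[CH2:2])=[CH2:5]`, a chain of four carbons. Its ends, C2 and C5, are plain methylene groups. The chloro group sits on C7, an inner carbon of the chain, and C4 beside it carries only a hydrogen. The other molecule is `O=C1NC(=O)[CH:8]=[CH:6]1`, a ring of five atoms. In it C6 and C8 are joined by a double bond, and each of them has a carbonyl group as its neighbour; the two carbonyl groups are bridged by the nitrogen.

Now the bonds. C2-C6 forms and C5-C8 forms, which closes a new ring onto the old one. Within the chain, C2-C4 drops to a single bond, and C7-C5 drops to a single bond as well. C4-C7 rises to a double bond. C6-C8 drops to a single bond. The whole change reads `Cl[C:7]([CH:4]=[CH2:2])=[CH2:5].O=C1NC(=O)[CH:8]=[CH:6]1>>O=C1NC(=O)[C@@H:8]2[CH2:5][C:7](Cl)=[CH:4][CH2:2][C@H:6]12`. At the saddle point the reacting atoms form a ring of six atoms. The calculation holds two such arrangements, one named endo and one named exo, and as drawn they end in the same product structure, `O=C1NC(=O)[C@@H]2CC(Cl)=CC[C@H]12`. The fork therefore lies in the name of the approach; the list of bonds is shared.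

Before any number, here is how a forecaster who saw only the structures went about it. The forecaster reasoned that the chloro group, placed on an inner carbon, would have no great say in the choice of approach. It reasoned that both new bonds would start from unsubstituted methylene ends, which should keep the two paths close to each other. The forecaster thought that the imide ring would decide the matter. In the endo approach the carbonyl groups were expected to interact favourably with the inner carbons C4 and C7, and the exo approach was expected to lack that contact. The forecaster expected that the endo path would have the lower barrier.

To speak of energies we need a convention: what follows is electronic energy at ωB97M-V/def2-TZVP on geometries from B3LYP-D3(BJ)/def2-SVP in the gas phase wherever nothing else is named, with each barrier counted from the separated molecules. On the order of the two barriers, the blind forecast that the endo path would have the lower barrier holds: the barrier in electronic energy above the separated molecules at ωB97M-V/def2-TZVP//B3LYP-D3(BJ)/def2-SVP in the gas phase on the endo path, 13.1 kcal/mol, is lower than that on the exo path, 15.2 kcal/mol. The blind forecast of 2.0 kcal/mol for the gap by which the endo path would lie below the other, both barriers taken in electronic energy above the separated molecules at ωB97M-V/def2-TZVP//B3LYP-D3(BJ)/def2-SVP in the gas phase, came out 0.1 kcal/mol too small, which counts as a hit.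

Stated directly from the two saddle points, the barrier in electronic energy above the separated molecules at ωB97M-V/def2-TZVP//B3LYP-D3(BJ)/def2-SVP in the gas phase of the exo path lies 2.1 kcal/mol above that of the endo path. As the verdict of the calculation, the endo path is favoured over the exo path, of the paths computed.

What, then, sets the two transition states apart? A word on terms: by bond order is meant the Wiberg bond order in the IAO basis, by charge the IAO charge, at B3LYP-D3(BJ)/def2-SVP. On where the saddle points lie along the way, the transition state is early in both paths. For the two new bonds, at the endo transition state, C5-C8 and C2-C6 are about equally far along. Setting one path beside the other, the two paths are about the same in the mean share of their change in bond order that the two forming bonds have made, the charge on C2, the charge on C5, the charge on C6, the charge on C8 and the synchronicity, all at the transition state.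

The product side is worth a look too, given that each path was followed to its own relaxed end point: the reaction energy in electronic energy between the separate, relaxed molecules of the two sides at ωB97M-V/def2-TZVP//B3LYP-D3(BJ)/def2-SVP in the gas phase on the exo path, -48.7 kcal/mol, is higher than that on the endo path, -50.5 kcal/mol.

Finally, you may ask how the barriers look at the level of the geometries itself. There the barrier in electronic energy above the separated molecules at B3LYP-D3(BJ)/def2-SVP in the gas phase on the endo path, 6.3 kcal/mol, is lower than that on the exo path, 8.9 kcal/mol.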